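Groups at the reacting atoms, straight from the drawing: in `C[Se@:6](=[O:3])[CH2:9][CH2:2]c1ccncc1>>C[Se:6][OH:3].c1cc([CH:2]=[CH2:9])ccn1`, Se6 carries O3, a methyl group and the methylene carbon C9, and the neighbouring C2 carries H2 and the pyridine ring, bonded through the ring carbon opposite the nitrogen. As drawn, from left to right, this step is a selenoxide syn elimination.

The reactant `C[Se@:6](=[O:3])[CH2:9][CH2:2]c1ccncc1` is one molecule with a two-carbon chain between selenium and the ring, and its selenium is drawn as a stereocentre. C2 and C9 each carry two hydrogens as drawn, and on C2 one of them is H2. H2 passes from C2 to O3: H2-C2 breaks and H2-O3 forms. C9-Se6 breaks as well, and the chain leaves selenium. C2-C9 rises to a double bond. The bond between selenium and oxygen is drawn double on the left and single on the right. Two products come out. `C[Se:6][OH:3]` has the methyl group and a hydroxy group on selenium, with O3 bearing the former H2. `[CH2:9]=[CH:2]c1ccncc1` is a vinylpyridine, with C2 as the vinyl carbon on the ring and C9 as the methylene end.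

Barriers are heights above the reactant at its lowest located minimum; every structure stays as optimised in the gas phase; a solvent model changes the energy alone; the barriers told here are electronic energies, all at B3LYP-D3(BJ)/def2-SVP. From the gas phase to a conductor-like polarizable continuum model of acetonitrile this step's barrier goes from 17.3 kcal/mol to 18.2 kcal/mol, and the shift is +0.9 kcal/mol. With 134 steps of this class counted, the barrier shifts by a median of +2.1 kcal/mol, in eight of ten steps by +0.8 kcal/mol to +3.0 kcal/mol; this step belongs to those counted and lies within that span. If a further step of this class is in question, the barrier in the conductor-like model of acetonitrile is estimated as the one in the gas phase plus 2.1 kcal/mol; that estimate has a margin of 1.3 kcal/mol, the farthest that the span runs from its median; the margin takes up the spread of the shift: how near a continuum model comes to a real solvent is another matter; with 1.3 kcal/mol of margin on 2.1 kcal/mol, eight cases of ten share the sign of the shift, while its size runs from +0.8 kcal/mol to +3.0 kcal/mol. Taking this step as the case, 17.3 kcal/mol plus 2.1 kcal/mol is 19.4 kcal/mol; the barrier computed in the conductor-like model of acetonitrile is 18.2 kcal/mol, so that 1.2 kcal/mol lies between the two, inside the margin; without the 2.1 kcal/mol of the rule the gap is 0.9 kcal/mol, the smaller of the two: here the 2.1 kcal/mol takes the estimate further off.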